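Bonds to make, bonds to break: I read them off `N#CC[N:3]=[N+:5]=[N-:1].Clc1cccc([C:2]#[CH:6])c1>>N#CC[n:3]1[n:5][n:1][c:2](-c2cccc(Cl)c2)[cH:6]1`. N3-C6 forms. N1-C2 forms. I find no bond drawn as breaking outright.

Now I place the atoms. N3 carries the methylene with the cyano group on it. N5 is the central nitrogen of the azide and N1 its terminal one. C2 carries the chlorinated benzene ring. C6 is the terminal alkyne carbon and carries the hydrogen. So N3 ends up on the carbon with the hydrogen, and N1 ends up on the carbon with the benzene ring. N3, N5, N1, C2 and C6 make up the five-membered ring of the product. The step drawn here, read from left to right, is a 1,3-dipolar cycloaddition of an azide to an alkyne.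

I fix the structures next. The saddle point and the minima on both sides were optimised at B3LYP-D3(BJ)/def2-SVP. Every other level here is a single point on those geometries. Two questions are open. How high does the saddle point stand above the separated molecules? How far does that number differ from one level to the next? What follows is electronic energy at B3LYP-D3(BJ)/def2-SVP in the gas phase, with each barrier counted from the separated molecules, wherever nothing else is named.

I take the shifts before any barrier. I begin with the level that carries the basis set of the geometry's own level. Going from B3LYP-D3(BJ)/def2-SVP to ωB97X-D/def2-SVP//B3LYP-D3(BJ)/def2-SVP, in electronic energy in the gas phase, raises the barrier, counted from the separated molecules, by 4.0 kcal/mol. Now I keep the same functional and change only the basis set. Going from B3LYP-D3(BJ)/def2-SVP to ωB97X-D/6-311+G(d,p)//B3LYP-D3(BJ)/def2-SVP, in electronic energy in the gas phase, raises the barrier, counted from the separated molecules, by 5.5 kcal/mol. The last two levels share one basis set, and I take them one functional after the other. Going from B3LYP-D3(BJ)/def2-SVP to PBE0-D3(BJ)/def2-TZVP//B3LYP-D3(BJ)/def2-SVP, in electronic energy in the gas phase, raises the barrier, counted from the separated molecules, by 3.0 kcal/mol. I hold on to that and go to the final level. Going from B3LYP-D3(BJ)/def2-SVP to M06-2X/def2-TZVP//B3LYP-D3(BJ)/def2-SVP, in electronic energy in the gas phase, raises the barrier, counted from the separated molecules, by 8.3 kcal/mol.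

With the shifts in hand, I write down the barriers themselves. I start from the geometry's own level, where the calculation gives a 14.3 kcal/mol barrier in electronic energy above the separated molecules at B3LYP-D3(BJ)/def2-SVP in the gas phase. In the same order, I next write an 18.3 kcal/mol barrier in electronic energy above the separated molecules at ωB97X-D/def2-SVP//B3LYP-D3(BJ)/def2-SVP in the gas phase. The same saddle point then carries a 19.8 kcal/mol barrier in electronic energy above the separated molecules at ωB97X-D/6-311+G(d,p)//B3LYP-D3(BJ)/def2-SVP in the gas phase. For the next level I note a 17.3 kcal/mol barrier in electronic energy above the separated molecules at PBE0-D3(BJ)/def2-TZVP//B3LYP-D3(BJ)/def2-SVP in the gas phase. The final barrier I write is a 22.6 kcal/mol barrier in electronic energy above the separated molecules at M06-2X/def2-TZVP//B3LYP-D3(BJ)/def2-SVP in the gas phase.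

Now I turn to the two ends of the step, the product against the reactants. I start again from the geometry's own level and note a reaction energy that comes to -74.9 kcal/mol in electronic energy between the separate, relaxed molecules of the two sides at B3LYP-D3(BJ)/def2-SVP in the gas phase. The next level brings a reaction energy that comes to -81.8 kcal/mol in electronic energy between the separate, relaxed molecules of the two sides at ωB97X-D/def2-SVP//B3LYP-D3(BJ)/def2-SVP in the gas phase. Then I write a reaction energy that comes to -75.3 kcal/mol in electronic energy between the separate, relaxed molecules of the two sides at ωB97X-D/6-311+G(d,p)//B3LYP-D3(BJ)/def2-SVP in the gas phase. The step then carries a reaction energy that comes to -77.6 kcal/mol in electronic energy between the separate, relaxed molecules of the two sides at PBE0-D3(BJ)/def2-TZVP//B3LYP-D3(BJ)/def2-SVP in the gas phase. I finish with a reaction energy that comes to -71.0 kcal/mol in electronic energy between the separate, relaxed molecules of the two sides at M06-2X/def2-TZVP//B3LYP-D3(BJ)/def2-SVP in the gas phase.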